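`C1C[N+:6]([O-:5])=[CH:4]C1.c1coc([C:1]#[CH:2])n1>>c1coc([C:1]2=[CH:2][C@H:4]3CCC[N:6]3[O:5]2)n1`

`C1C[N+:6]([O-:5])=[CH:4]C1.N#CC[C:1]#[CH:2]>>N#CC[C:1]1=[CH:2][C@H:4]2CCC[N:6]2[O:5]1`

As drawn, from left to right, either reaction is a 1,3-dipolar cycloaddition of a nitrone to an alkyne.

The two structures differ at one position, the group on C1 of the terminal alkyne: the oxazol-2-yl member carries there a five-membered oxazole ring, joined through the ring carbon between its oxygen and nitrogen, and the cyanomethyl member carries a methylene group bearing a cyano group. The other reactant is the same in both, a five-membered cyclic nitrone in which N6 is double-bonded to C4 and singly bonded to O5, with three methylene groups completing the ring. N6 bears the formal positive charge and O5 the formal negative charge. In the alkyne, C1 and C2 are triply bonded, and C2 bears a hydrogen. In both members, C4-C2 forms and O5-C1 forms. C4-N6 drops to a single bond, and C2-C1 becomes a double bond. No bond breaks as drawn. The varied group stands directly on C1, an atom that gains a bond. Each product is a fused bicycle: a new five-membered ring of O5, C1, C2, C4 and N6 shares the C4-N6 bond with the nitrone's ring. C4 is a stereocentre, and the varied group stays on C1.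

Every barrier below is computed at B3LYP-D3(BJ)/def2-SVP in the gas phase; the two barriers have the same kind of zero: the separated molecules; the geometries come from B3LYP-D3(BJ)/def2-SVP for both kinds of energy, the harmonic frequencies from the same level; which barrier is the lower is said only for gaps over 1.0 kcal/mol; for the free energies every molecule counts as an ideal gas at 1 atm and 298.15 K; from two separated molecules a barrier in free energy also counts the free motion that is lost when the two move as one at the saddle point, which the electronic energy leaves out.

The oxazol-2-yl member's barrier stands at 6.2 kcal/mol and the cyanomethyl member's at 4.3 kcal/mol in electronic energy: the two lie 1.9 kcal/mol apart, and the cyanomethyl member has the lower barrier.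

In free energy the calculation gives 18.8 kcal/mol for the oxazol-2-yl member and 17.9 kcal/mol for the cyanomethyl member; at 0.9 kcal/mol apart the two are too close to call.

Going from electronic energy to free energy, the barrier of the oxazol-2-yl member moves by +12.6 kcal/mol, that of the cyanomethyl member by +13.6 kcal/mol; with its sign, as the cyanomethyl member's barrier less the oxazol-2-yl member's, the gap reads -1.9 kcal/mol and then -0.9 kcal/mol: a move of 1.0 kcal/mol.

For the 332 pairs counted in this class, which 337 reactions make up, the same change of the kind of energy moves a barrier by 13.5 kcal/mol in the median and a pair's gap by 0.4 kcal/mol, sizes without sign; eight of ten gaps move by 0.9 kcal/mol or less; of the 222 pairs whose gap is called in electronic energy, the order in free energy is the same in 196, the reverse in none and too close to call in 26; this pair is among those counted.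

If a further pair of this class is in question, the gap in electronic energy stands for the gap in free energy, give or take 0.9 kcal/mol in eight cases of ten; a barrier by itself moves by 13.5 kcal/mol in the median, at least twice as far as a gap (0.4 kcal/mol); how true the harmonic treatment is lies outside these numbers.

For this pair the gap's move is 1.0 kcal/mol: beyond the 0.9 kcal/mol that covers eight cases of ten; the order of the two is called in electronic energy and too close to call in free energy.

How often such an estimate holds was counted on some computed cases of the class; for further cases it may hold less often.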